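I start with the drawing: `FC(F)[C:6]#[N+:7][S-:4].CO[C@@H](C)[CH:1]=[O:8]>>CO[C@@H](C)[C@H:1]1[C:6](C(F)F)=[N:7][S:4][O:8]1`. Partner A is `FC(F)[C:6]#[N+:7][S-:4]`, which bears S4, C6 and N7, and partner B is `CO[C@@H](C)[CH:1]=[O:8]`, which bears C1 and O8. On partner A, C6 carries a difluoromethyl group, and N7 sits between C6 and S4. On partner B, C1 is the carbonyl carbon; it carries one hydrogen and a carbon bearing a methoxy group and a methyl group. Now I count the changes. Two bonds form: C6-C1 and S4-O8. C1-O8 drops to a single bond. C6-N7 is drawn triple on the left and double on the right. C1, C6, N7, S4 and O8 end up in one ring. The step drawn here, read from left to right, is a 1,3-dipolar cycloaddition of a nitrile sulfide to a carbonyl group. This way round is computed here as a rival to the other one; whether partners of these two kinds take it in an experiment is not said here.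

Do the bonds change in one passage or in stages? Along the path the bonds change in one stage. Next, the saddle point. How long are the new bonds there? The optimised structure has 1.98 Å for C6-C1 and 2.49 Å for S4-O8 at the transition state. Now the bonding. Charges are IAO charges and bond orders are Wiberg bond orders in the IAO basis. How far has each new bond come? C6-C1 stands at 44% of its change in bond order at the transition state, and S4-O8 stands at 31% of its change in bond order. Where does that put the saddle point between the two ends? On average the two forming bonds stand at 37% of their change in bond order, and the saddle point is early.

Which partner gives electrons? Partner A has given up 0.19 e of charge at the transition state, and partner B has taken up 0.19 e of charge at the transition state. I check S4, the atom that bonds to O8. I set a charge of -0.05 e on S4 at the reactant end of the path beside a charge of 0.27 e on S4 at the transition state.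

Now I turn to energies. Energies are given in free energy (harmonic, 1 atm) at B3LYP-D3(BJ)/def2-SVP in the gas phase, unless something else is named, and a barrier is counted from the separated molecules. What does it cost to bend each partner into shape? The electronic distortion energy of partner A at B3LYP-D3(BJ)/def2-SVP in the gas phase, 19.2 kcal/mol, is larger than that of partner B, 10.6 kcal/mol. The two bent partners then meet with an electronic interaction energy of -23.8 kcal/mol between the two distorted partners at the transition state at B3LYP-D3(BJ)/def2-SVP in the gas phase. How high is the barrier? The calculation gives a barrier of 21.4 kcal/mol in free energy (harmonic, 1 atm) above the separated molecules at B3LYP-D3(BJ)/def2-SVP in the gas phase. Where does the step end? I end the step with a -7.9 kcal/mol reaction energy in free energy (harmonic, 1 atm) between the separate, relaxed molecules of the two sides at B3LYP-D3(BJ)/def2-SVP in the gas phase. B3LYP-D3(BJ)/def2-SVP puts this step's reaction energy too high: on the same geometries ωB97M-V/def2-TZVP gives -18.7 kcal/mol in free energy. On the same geometries ωB97M-V/def2-TZVP puts this step's barrier 4.7 kcal/mol higher than B3LYP-D3(BJ)/def2-SVP does.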